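The bonds to be made and broken carry their atom labels in the reaction `C=[CH:4][CH:1](C)[C:8](C)=O>>C=[C:4]=[CH:1]C.C[CH:8]=O`. A class here gathers steps in which the same bonds change; in this step a carbon-hydrogen bond forms, a carbon-carbon bond breaks, a carbon-hydrogen bond breaks and a carbon-carbon single bond becomes a double bond; its fellow members are steps that start from one molecule, from two public data sets, recomputed here. Of a structure only the changing bonds, and which of them have an atom in common, decide on membership; 10 non-hydrogen atoms is the largest member's size. The reactant is one open-chain ketone, and it gives two molecules. Its carbonyl carbon C8 bears the oxygen, a methyl group and the link to C1. C1 is a saturated carbon bearing one hydrogen and a methyl group, and it joins C8 to C4. C4 is the inner carbon of a vinyl group: it bears H4 and is double-bonded to a terminal methylene carbon. H4 passes from C4 to C8: C4-H4 breaks and the new bond C8-H4 forms. C1-C8 breaks in the same step, parting the skeleton into a two-carbon fragment around C8 and a four-carbon fragment around C1 and C4. C1-C4 rises to a double bond. At the saddle point the reacting atoms C1, C4, H4 and C8 form a ring of four atoms. One product is the allene `C=[C:4]=[CH:1]C`, whose C4 bears two double bonds, one to C1 and one to the methylene carbon. The other product is acetaldehyde `C[CH:8]=O`, in which C8 bears the former H4 in place of C1. The geometries come from B3LYP-D3(BJ)/def2-SVP; the barriers, electronic energies in the gas phase, count from the minimum at the reactant end of the path. +3.2 kcal/mol: by so much this step's barrier moves from B3LYP-D3(BJ)/def2-SVP, 91.1 kcal/mol, to ωB97M-V/def2-TZVP, 94.3 kcal/mol. Its class, 309 steps computed alike, has a median of +2.7 kcal/mol for that change, with eight of ten from +0.1 kcal/mol to +5.4 kcal/mol: this step lies inside that span. What carries over to a next step computed alike is the barrier at B3LYP-D3(BJ)/def2-SVP plus the class's median, with an allowance of 2.7 kcal/mol, as an estimate of the barrier at ωB97M-V/def2-TZVP: the sum lay that near in eight of ten or more of the steps counted. Left as it stands, this step's 91.1 kcal/mol at B3LYP-D3(BJ)/def2-SVP lies 3.2 kcal/mol from its barrier at ωB97M-V/def2-TZVP; adding the median gives 93.8 kcal/mol and leaves 0.5 kcal/mol: within the allowance. This step belongs to the 309 steps counted.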